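Here is today's drawing, and it is all you get: `C=[CH:3][O:1]/[N:4]=C\N>>C=[CH:3]/[N+:4](=C/N)[O-:1]`. The forecaster thought of a vinyl group swinging from oxygen to nitrogen, with the oxygen-nitrogen bond kept. Look at the two ends with me and you can trace that yourself. On the left, C3 is bonded to O1, O1 is bonded to N4, and N4 carries a double bond to a carbon that bears an amino group. On the right, C3 stands on N4, N4 has a formal plus charge, O1 has a formal minus charge, and that double bond is still drawn. Two bonds change: C3-N4 forms and C3-O1 breaks.

What should the saddle point look like? The forecaster pictured a tight three-centre arrangement. C3 would sit roughly above the middle of the oxygen-nitrogen bond, partly bonded to O1 and to N4 at once.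

And what should such a move cost? The forecaster reasoned that a concerted suprafacial shift of this kind should be orbitally unfavourable. Three features were expected to soften that objection. The amino group should make N4 strongly nucleophilic and prepare it for the positive charge of the product. The vinyl unit might let the migrating carbon take on some negative or radical character. The oxygen-nitrogen bond was thought to be weak and polarisable, so that charge could flow from nitrogen toward oxygen as the bond to O1 loosened. The forecaster judged that these effects should soften the barrier without removing it.

What about the lengths? The forecaster reasoned from the oxygen-nitrogen distance that a carbon bridging both atoms would need two partial bonds of close length. The nucleophilic nitrogen should make the forming C3-N4 a little shorter than the breaking C3-O1. Making and breaking were expected to be comparably advanced, and the transition state should therefore lie about midway.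

Now to the calculation, and you begin with the height. Energies are given in electronic energy at ωB97M-V/def2-TZVP//B3LYP-D3(BJ)/def2-SVP in the gas phase, unless something else is named, and a barrier is counted from the minimum at the reactant end of the path. What kind of path are you on? The path runs in one stage. How high is the pass? The barrier in electronic energy above the minimum at the reactant end of the path in the gas phase, always with the saddle point and the minima on both sides as optimised at B3LYP-D3(BJ)/def2-SVP, comes to 60.1 kcal/mol at B3LYP-D3(BJ)/def2-SVP, 60.7 kcal/mol at M06-2X/def2-TZVP and 60.8 kcal/mol at ωB97M-V/def2-TZVP. The blind forecast of 38.0 kcal/mol for the barrier in electronic energy above the minimum at the reactant end of the path at ωB97M-V/def2-TZVP//B3LYP-D3(BJ)/def2-SVP in the gas phase lies 22.8 kcal/mol under the calculated value. The same path carries a 10.0 kcal/mol reaction energy in electronic energy between the minima at the two ends of the path at ωB97M-V/def2-TZVP//B3LYP-D3(BJ)/def2-SVP in the gas phase.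

Next, the bonds themselves, and you take the breaking one. The optimised structures give a C3-O1 distance of 1.36 Å at the reactant end of the path and a C3-O1 distance of 1.66 Å at the transition state. The forecast of 1.95 Å for C3-O1 is 0.29 Å longer than the calculated value. Move over to the new bond, where the computed path has a C3-N4 distance of 1.42 Å at the product end of the path and a C3-N4 distance of 1.57 Å at the transition state. The forecast of 1.90 Å for C3-N4 is 0.33 Å longer than the calculated value.

Lengths are one measure, and there are two others to look at. By bond order is meant the Wiberg bond order in the IAO basis, by charge the IAO charge, at B3LYP-D3(BJ)/def2-SVP. Where does the charge sit on the oxygen? You read O1 with a charge of -0.26 e at the reactant end of the path and O1 with a charge of -0.43 e at the transition state. On the nitrogen you have N4 with a charge of -0.21 e at the reactant end of the path and N4 with a charge of -0.02 e at the transition state. The migrating carbon shows C3 with a charge of 0.09 e at the reactant end of the path and C3 with a charge of 0.12 e at the transition state.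

How far have the two bonds come? The saddle point has a bond order of 0.68 for C3-N4 and a bond order of 0.52 for C3-O1. C3-N4 has made 67% of its change in bond order. C3-O1 has made 54% of its change in bond order. On average the two forming and breaking bonds stand at 60% of their change in bond order, and the calculation adds a synchronicity of 0.89 at the transition state. That leaves the look of the saddle point as a whole: the blind forecast that the transition state would be central does not hold: this is a late transition state.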